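Let us put the step on the board and read it: `C[CH:8]=[N+:2]=[N-:6].CC(=O)N[C:5](C)=[CH2:4]>>CC(=O)N[C@@:5]1(C)[C@@H:8](C)[N:2]=[N:6][CH2:4]1`. On the left, C8 carries a methyl group and one hydrogen, and its neighbour N2 holds the formal positive charge, with the formal negative charge on the terminal N6. In the other molecule, C5 carries a methyl group and the nitrogen of an amide, and that nitrogen keeps its hydrogen and its acetyl group. C4, the other alkene carbon, is a methylene end with two hydrogens.

Now the right-hand side. C8 is bonded to C5 and N6 to C4, so two bonds form: C8-C5 and N6-C4. The product as drawn holds a ring of five atoms. Going round it, we meet C5, C8, N2, N6 and C4. The formal charges are gone, C8-N2 drops to a single bond, and C5-C4 drops to a single bond. C5 now has four neighbours other than hydrogen, C8 has three and its hydrogen, and both are stereocentres as drawn.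

As drawn, from left to right, this step is a 1,3-dipolar cycloaddition of a diazo compound to an alkene.

Two things are open for us here: where the transition state stands on the path, and how the two new bonds share out the change. To follow them we need our conventions. The setting, unless another is named: electronic energy, B3LYP-D3(BJ)/def2-SVP, the gas phase, with a barrier measured from the complex of the two partners. The bond orders are of Wiberg's kind, in the IAO basis.

Let us keep our eyes on two pairs of atoms, C8 with C5 and N6 with C4. In the calculation, 3% into the stretch of the path in which the bonds change, the electronic energy at B3LYP-D3(BJ)/def2-SVP in the gas phase stands at 11.7 kcal/mol above the complex of the two partners; C8-C5 is 2.70 Å long (bond order 0.06), N6-C4 is 2.58 Å long (0.06).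

Where does the transition state lie? 41% of the stretch of the path in which the bonds change lies before the transition state.

And how high does the saddle point stand? The calculation arrives at a barrier that comes to 22.0 kcal/mol above the complex of the two partners, in electronic energy at B3LYP-D3(BJ)/def2-SVP in the gas phase. At the same geometry, a second method gives a barrier that comes to 23.4 kcal/mol above the complex of the two partners, in electronic energy at ωB97M-V/def2-TZVP//B3LYP-D3(BJ)/def2-SVP in the gas phase.

How far have the two forming bonds come there? Early or late is judged here by the bond orders: on average the two forming bonds have come 35% of their way at the transition state (early under 40%, late over 60%), which makes it early; the place on the way, in per cent of the stretch, is a second measure.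

Which of C8-C5 and N6-C4 stands further on at the transition state? At the transition state, C8-C5 and N6-C4 are about equally far along.

Do C8-C5 and N6-C4 change together, or one after the other? Along the path C8-C5 and N6-C4 change together. Seen whole, the path runs in one stage.

We read C8-C5 and N6-C4 once more on the way down from the saddle point. 75% into the stretch of the path in which the bonds change, the electronic energy at B3LYP-D3(BJ)/def2-SVP in the gas phase stands at 6.5 kcal/mol above the complex of the two partners; C8-C5 is 1.90 Å long (bond order 0.76), N6-C4 is 1.87 Å long (0.76). The point at 75% of that stretch is not the path's end: its energy stands 28.3 kcal/mol above the minimum at the product end of the path. For the step as a whole we have a reaction energy of -21.8 kcal/mol between the minima at the two ends of the path, in electronic energy at B3LYP-D3(BJ)/def2-SVP in the gas phase. B3LYP-D3(BJ)/def2-SVP puts this step's reaction energy too high: on the same geometries ωB97M-V/def2-TZVP gives -31.8 kcal/mol.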